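Which bonds change in `CC[C@@:8]1(c2ccccc2Cl)[CH2:2][C:9](=O)[O:6]1>>CC[C:8](c1ccccc1Cl)=[CH2:2].O=[C:9]=[O:6]`, which way and how far is the barrier of this step corrected, and what margin belongs on a further reaction of its class?

The step drawn here, read from left to right, is a loss of carbon dioxide from a beta-lactone ([2+2] cycloreversion to an alkene).

Two bonds have to break, C2-C9 and C8-O6, and they share no atom. No bond forms between atoms that are unbonded in the reactant. The other two bonds that change are already present as single bonds: C2-C8 rises to a double bond, and O6-C9 rises to a double bond. These four bonds are the four sides of one ring, so every bond of the ring changes.

The reactant is a single molecule, and its ring has four atoms, joined in the order C8, C2, C9, O6. C9 is the carbonyl carbon of the lactone: it is bonded to C2 and O6 and carries a second oxygen by a double bond, and that bond is the same on both sides of the equation. C2 is a methylene group between C8 and C9. C8 is a fully substituted carbon: besides C2 and O6, it bears an ethyl group and an ortho-chlorophenyl group. These four different substituents make C8 a stereocentre, drawn with one definite configuration. The ethyl group and the chlorinated benzene ring hold no bond that changes.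

Two molecules stand on the right. In the new alkene, C2 ends the chain with its two hydrogens, and C8 keeps the ethyl and ortho-chlorophenyl groups and is a stereocentre no longer. C9 now bears just O6 and its other oxygen, as carbon dioxide.

Both barriers count from the reactant at its lowest located minimum, at B3LYP-D3(BJ)/def2-SVP in the gas phase, with geometries and harmonic frequencies of that level; in this class one molecule passes through the saddle point.

Vibrations keep half a quantum each even at absolute zero: the zero-point energy; its change on the way to the saddle point goes into the barrier.

In electronic energy 35.8 kcal/mol, with zero-point energy 33.4 kcal/mol: this reaction's correction comes to -2.4 kcal/mol.

170 reactions of the class are counted: their median correction is -2.4 kcal/mol, and four of five run from -2.8 kcal/mol to -2.0 kcal/mol.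

What to try on a further reaction of the class: take off 2.4 kcal/mol, allow a margin of 0.4 kcal/mol; at least four cases in five stayed inside that.

Here: 33.4 kcal/mol with the median correction, 33.4 kcal/mol by the calculation: 0.0 kcal/mol apart, inside the margin.

How often such an estimate holds was counted on some computed cases of the class; for further cases it may hold less often.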